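Which bonds have to be made and broken in `CC[C:1]1(CC)[N:3]=[N:6][CH2:8][S:7]1>>CC[C-:1](CC)[S+:7]=[CH2:8].[N:3]#[N:6]`?

As drawn, from left to right, this step is a loss of dinitrogen from a 2,5-dihydro-1,3,4-thiadiazole to a reactive thiocarbonyl ylide, which goes on to a thiirane in the Barton-Kellogg olefination.

The drawing marks two bonds to break, C8-N6 and N3-C1, and none to form.

What is the reactant? It is a ring of five atoms: C1, N3, N6, C8 and S7. C1 carries two ethyl groups and is bonded to N3 and S7. N3 and N6 share a double bond, and C8 is a methylene carbon bonded to N6 and S7.

What do the products look like? N3 and N6 leave as dinitrogen, and N6-N3 rises from a double to a triple bond. The other product is an open chain of C1, S7 and C8. In it C8-S7 rises to a double bond, S7 bears a formal positive charge, and C1, with its two ethyl groups, bears a formal negative charge.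

The structures are the gas-phase ones throughout, and a solvent model is laid on them in single-point calculations; the level is B3LYP-D3(BJ)/def2-SVP throughout, and the kind of energy is electronic; each barrier stands above the reactant at its lowest located minimum.

From a conductor-like polarizable continuum model of acetonitrile to the SMD (solvation model based on density) continuum model of acetonitrile this step's barrier goes from 31.0 kcal/mol to 32.3 kcal/mol, a shift of +1.3 kcal/mol with the change of model.

Taking the 33 counted steps of the class together, the same change of model shifts the barrier by +0.9 kcal/mol in the median, and by +0.4 kcal/mol to +1.2 kcal/mol in eight of ten; this step belongs to those counted and lies above that span.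

Turning to a further step of this class, add 0.9 kcal/mol to its barrier in the conductor-like model of acetonitrile to estimate the one in the SMD model of acetonitrile; that estimate has a margin of 0.5 kcal/mol (so far does the span reach from its median); the margin takes up the spread of the shift: how near a continuum model comes to a real solvent is another matter; at 0.5 kcal/mol the margin is over half of the median's 0.9 kcal/mol: the rule says which way the barrier shifts rather than how far.

Taking this step as the case, 31.0 kcal/mol plus 0.9 kcal/mol is 31.9 kcal/mol; the barrier computed in the SMD model of acetonitrile is 32.3 kcal/mol; the gap, 0.4 kcal/mol, lies inside the margin; had nothing been added, 1.3 kcal/mol would lie between the two; the margin goes by the span's longer side, so a step past the end that lies nearer the median may still be inside it.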